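`[CH3:9][OH:8].COC[C:7](c1ccc(F)cc1)=[O:1]>>[CH2:9]=[O:8].COC[C@H:7](c1ccc(F)cc1)[OH:1]`

`[CH3:9][OH:8].COC[C:7](CC(C)C)=[O:1]>>[CH2:9]=[O:8].COC[C@H:7](CC(C)C)[OH:1]`

One class holds both reactions shown: taken from left to right as drawn, either one is an uncatalysed transfer of two hydrogens from an alcohol to a carbonyl group.

The single change between the two reactions is the group on C7: the 4-fluorophenyl member carries a 4-fluorophenyl ring there, the isobutyl member an isobutyl chain. On the left-hand side of each reaction stand methanol, with its carbon C9 and oxygen O8, and a ketone, whose carbonyl group joins C7 to O1 and whose C7 also bears a methoxymethyl group. On the right-hand side stand formaldehyde and a secondary alcohol. The right-hand side has two bonds that the left-hand side lacks: H9-C7 forms and H8-O1 forms. Two bonds of the left-hand side are gone: H9-C9 breaks and O8-H8 breaks. C7-O1 drops to a single bond, and C9-O8 rises to a double bond. On the left-hand side the changed group sits directly on C7, the carbonyl carbon, which is one of the atoms whose bonds change. On the right-hand side it sits on the same atom, which now bears H9 and the hydroxyl group of O1 and the former H8. In the 4-fluorophenyl member a ring carbon makes the link to C7, with fluorine para to that link; in the isobutyl member a methylene carbon makes it.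

The same structures, those optimised in the gas phase, are used in both media; the reaction energies compared are electronic ones, from the single level B3LYP-D3(BJ)/def2-SVP; lower means further towards the negative; at 1.0 kcal/mol or less apart, two reaction energies are too close to call; both reaction energies are defined alike: the difference between the separate, relaxed molecules of the two sides, with the left-hand side subtracted.

For the reaction energy in the gas phase the calculation returns 9.0 kcal/mol for the 4-fluorophenyl member and 5.8 kcal/mol for the isobutyl member; the two differ by 3.2 kcal/mol, with the isobutyl member the lower.

In a conductor-like polarizable continuum model of toluene, 9.1 kcal/mol is computed as the reaction energy of the 4-fluorophenyl member, 6.6 kcal/mol as that of the isobutyl member, so that the isobutyl member lies 2.5 kcal/mol lower.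

On paper, the isobutyl member's reaction forwards and the 4-fluorophenyl member's backwards add up to an exchange, whose energy is the isobutyl member's reaction energy less the 4-fluorophenyl member's.

The step from the gas phase to the conductor-like model of toluene changes the reaction energy of the 4-fluorophenyl member by +0.1 kcal/mol and that of the isobutyl member by +0.8 kcal/mol; the difference reads -3.2 kcal/mol in the gas phase and -2.5 kcal/mol in the conductor-like model of toluene and so changes by 0.7 kcal/mol.

For 242 pairs from 215 reactions of the class, one reaction energy shifts by 0.5 kcal/mol and a pair's difference by 0.3 kcal/mol (median sizes); in eight pairs out of ten the difference changes by 0.6 kcal/mol at most; 153 pairs can be ranked in the gas phase, and in the conductor-like model of toluene the ranking is unchanged in 146, reversed in none and lost, as too close, in 7; this pair was itself counted.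

For a pair of the class that was not counted, the difference in the gas phase is kept as the estimate in the conductor-like model of toluene, with 0.6 kcal/mol either way covering eight cases out of ten; the lower member stays the lower in 146 of 153 pairs that can be ranked; the 0.3 kcal/mol of a difference compares with 0.5 kcal/mol for a reaction energy on its own: larger, though not double; the counts compare one setting with the other and give no verdict on the continuum model.

The rule, applied to this pair, misses by 0.7 kcal/mol, outside the 0.6 kcal/mol allowed; the isobutyl member stays the lower member, in the gas phase and in the conductor-like model of toluene.

How often such an estimate holds was counted on some computed cases of the class; for further cases it may hold less often.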